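`C[S@@:5](=[O:7])[C:9]1(C#N)CCCC[CH2:1]1>>C[S:5][OH:7].N#C[C:9]1=[CH:1]CCCC1`

`C[S@:5](=[O:7])[C:9]1(c2ccco2)CCCC[CH2:1]1>>C[S:5][OH:7].c1coc([C:9]2=[CH:1]CCCC2)c1`

Each of the two reactions drawn here, read from left to right, is a sulfoxide syn elimination.

Notes to self: the swap between the two drawings is the group on C9, a cyano group in the cyano member and a furan ring in the 2-furyl member, bound through the ring carbon next to the furan oxygen. Each reactant is built on a saturated six-membered carbocycle. One ring carbon, C9, is quaternary: it carries the varied group and the sulfinyl sulfur S5. S5 bears a methyl group and a doubly bonded oxygen, O7. The ring neighbour of C9, C1, is a methylene carbon, and one of its hydrogens is H1, the atom that gets transferred. The bond changes are the same in both members: H1-O7 forms, H1-C1 breaks and C9-S5 breaks. C1-C9 rises to a double bond, and S5-O7 drops to a single bond. The varied group therefore sits directly on a reacting atom, C9. Each member gives two products. One is the same for both, a sulfenic acid: the methyl group on S5, S5 bound to O7, and the former H1 on O7. The other is a cyclohexene that keeps the varied group on its alkene carbon C9.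

A gap is called only where it is larger than 1.0 kcal/mol; the two barriers have the same kind of zero: the reactant at its lowest located minimum; electronic energy and the gas phase apply to every barrier here; each structure is the one optimised at B3LYP-D3(BJ)/def2-SVP, whatever the level of its energy.

At B3LYP-D3(BJ)/def2-SVP the barrier is 22.0 kcal/mol for the cyano member and 20.7 kcal/mol for the 2-furyl member: the two lie 1.3 kcal/mol apart, and the 2-furyl member has the lower barrier.

The barriers at B3LYP-D3(BJ)/def2-TZVP are 29.2 kcal/mol for the cyano member and 27.9 kcal/mol for the 2-furyl member: the two lie 1.3 kcal/mol apart, and the 2-furyl member has the lower barrier.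

The change from B3LYP-D3(BJ)/def2-SVP to B3LYP-D3(BJ)/def2-TZVP moves the cyano member's barrier by +7.2 kcal/mol and the 2-furyl member's by +7.2 kcal/mol: taken as the 2-furyl member's barrier less the cyano member's, the gap is -1.3 kcal/mol before the change and after, the same to the tenth.

For the 86 pairs counted in this class, which 83 reactions make up, a gap moves by 0.7 kcal/mol in the median where a barrier moves by 6.2 kcal/mol (sizes alone), and by 1.4 kcal/mol or less in eight pairs of ten; among the 66 pairs with a called gap at B3LYP-D3(BJ)/def2-SVP the order is the same at B3LYP-D3(BJ)/def2-TZVP for 60, the other way round for none and too close to call for 6; this pair is among those counted.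

When a further pair of the class is taken up, the gap at B3LYP-D3(BJ)/def2-SVP carries over to B3LYP-D3(BJ)/def2-TZVP as it is, within 1.4 kcal/mol in eight cases of ten; a single barrier is another matter: its median move, 6.2 kcal/mol, is at least twice the gap's, 0.7 kcal/mol; none of these numbers says how accurate either level is.

Worked on this pair: a move of 0.0 kcal/mol, within the allowance of 1.4 kcal/mol; the order of the two holds, with the 2-furyl member the lower at B3LYP-D3(BJ)/def2-SVP as at B3LYP-D3(BJ)/def2-TZVP.

How often such an estimate holds was counted on some computed cases of the class; for further cases it may hold less often.

With the geometries unchanged, a better level, ωB97M-V/def2-TZVP, gives barriers of 37.2 kcal/mol for the cyano member and 36.9 kcal/mol for the 2-furyl member. By those values the two barriers are too close to rank.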